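What is the barrier of the step below, and how does its number depend on the level of theory? The step as drawn is `CC(=O)OC[S@@:1]([CH2:8][C:7](C)=[CH2:9])=[N:5]C(C)=O>>CC(=O)OC[S:1][N:5](C(C)=O)[CH2:9][C:7](C)=[CH2:8]`. S1 carries an acetoxymethyl group, the methylene C8 and a double bond to N5. N5 carries an acetyl group. C8 is joined to C7, which bears a methyl group and a double bond to the terminal methylene C9. C9-N5 forms and C8-S1 breaks, while C7-C8 rises to a double bond and C9-C7 drops to a single bond. As drawn, from left to right, this step is a [2,3] rearrangement of an allyl sulfilimine to an N-allyl sulfenamide.

The forecaster pictured a single cyclic transition state in which bonds would break and form roughly synchronously. The forecaster reasoned that the acetyl group would pull the lone pair of N5 into its carbonyl and make this nitrogen a weaker nucleophile toward C9. It reasoned that the same group would weaken the bond from S1 to C8 and that this would partly compensate. The forecaster judged that the methyl group would stabilise partial positive character at C7. The forecaster reasoned that a weak sulfur-nitrogen double bond and an ordinary sulfur-carbon bond would be traded for a strong carbon-nitrogen bond and a sulfur-nitrogen single bond. It concluded that the reaction should be clearly favourable.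

For the answer, the level is ωB97M-V/def2-TZVP//B3LYP-D3(BJ)/def2-SVP in the gas phase, the energies are given in electronic energy and a barrier is counted from the reactant at its lowest located minimum, unless something else is named. The calculation gives a 24.0 kcal/mol barrier above the reactant at its lowest located minimum, in electronic energy at ωB97M-V/def2-TZVP//B3LYP-D3(BJ)/def2-SVP in the gas phase. On the height of this climb, the blind forecast of 20.0 kcal/mol for the barrier in electronic energy above the reactant at its lowest located minimum at ωB97M-V/def2-TZVP//B3LYP-D3(BJ)/def2-SVP in the gas phase came out 4.0 kcal/mol too low.

The same structures can be taken to other levels. Keeping the structures of the saddle point and of the minima on both sides as B3LYP-D3(BJ)/def2-SVP gave them, the barrier in electronic energy above the reactant at its lowest located minimum in the gas phase is 14.7 kcal/mol at B3LYP-D3(BJ)/def2-SVP, 21.7 kcal/mol at M06-2X/6-31G(d), 23.2 kcal/mol at M06-2X/def2-TZVP, 23.6 kcal/mol at ωB97X-D/def2-TZVP and 24.0 kcal/mol at ωB97M-V/def2-TZVP. Each other level can be set beside the one that supplied the geometries. Set against B3LYP-D3(BJ)/def2-SVP, M06-2X/6-31G(d)//B3LYP-D3(BJ)/def2-SVP raises the barrier, counted from the reactant at its lowest located minimum, by 7.0 kcal/mol; both barriers are in electronic energy in the gas phase. Next, set against B3LYP-D3(BJ)/def2-SVP, M06-2X/def2-TZVP//B3LYP-D3(BJ)/def2-SVP raises the barrier, counted from the reactant at its lowest located minimum, by 8.5 kcal/mol; both barriers are in electronic energy in the gas phase. Then, set against B3LYP-D3(BJ)/def2-SVP, ωB97X-D/def2-TZVP//B3LYP-D3(BJ)/def2-SVP raises the barrier, counted from the reactant at its lowest located minimum, by 8.9 kcal/mol; both barriers are in electronic energy in the gas phase.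

The step leads to the sulfenamide. The path shows a reaction energy of -31.9 kcal/mol between the minima at the two ends of the path, in electronic energy at B3LYP-D3(BJ)/def2-SVP in the gas phase. It also shows a reaction energy of -24.6 kcal/mol between the minima at the two ends of the path, in electronic energy at ωB97M-V/def2-TZVP//B3LYP-D3(BJ)/def2-SVP in the gas phase. The step has a reaction energy of -24.7 kcal/mol between the reactant and the product, each at its lowest located minimum, in electronic energy at ωB97M-V/def2-TZVP//B3LYP-D3(BJ)/def2-SVP in the gas phase. The blind forecast of -22.0 kcal/mol for the reaction energy in electronic energy between the reactant and the product, each at its lowest located minimum at ωB97M-V/def2-TZVP//B3LYP-D3(BJ)/def2-SVP in the gas phase came out 2.7 kcal/mol too high.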